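`C[SiH:7](C)[CH2:3][C:9](c1ccccc1)=[O:2]`

Si7 carries two methyl groups and one hydrogen, and its fourth bond runs to the methylene carbon C3. C3 is joined to the carbonyl carbon C9, which also carries a phenyl ring and a double bond to O2. The step as drawn runs `C[SiH:7](C)[CH2:3][C:9](c1ccccc1)=[O:2]>>C[SiH:7](C)[O:2][C:9](c1ccccc1)=[CH2:3]`. The step drawn here, read from left to right, is a 1,3-shift of a silyl group from carbon to oxygen. On the right, Si7 sits on O2, and C3 is a methylene end doubly bonded to C9. So Si7-O2 forms and Si7-C3 breaks, C9-O2 drops to a single bond and C3-C9 rises to a double bond.

What could one expect from the drawing alone? The forecaster reasoned that the silyl group would stay in contact with the framework throughout, and it concluded that the path would run in a single stage. Silicon was thought to take up a fifth ligand readily. The forecaster expected the lone pair of O2 to reach Si7 while Si7-C3 was still intact. It inferred that Si7-O2 would change before Si7-C3. The forecaster reasoned that the stronger silicon-oxygen bond would pull the transition state toward the reactant side, but it argued that the constraint of the ring would place the transition state midway. It judged the transition state central. The forecaster judged that a thermal shift of this kind would be feasible but not trivial, and it guessed a figure for the barrier.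

Now the calculation, and first its conventions. What follows is electronic energy at B3LYP-D3(BJ)/def2-SVP in the gas phase wherever nothing else is named, with each barrier counted from the minimum at the reactant end of the path. For the bonds, by bond order is meant the Wiberg bond order in the IAO basis.

How far is O2 from Si7 near the start of the stretch, and how firm is Si7-C3 there? 1% into the stretch of the path in which the bonds change, the electronic energy at B3LYP-D3(BJ)/def2-SVP in the gas phase stands at 12.9 kcal/mol above the minimum at the reactant end of the path; Si7-O2 is 2.45 Å long (bond order 0.08), Si7-C3 is 1.95 Å long (0.81). And what has become of Si7-O2 and Si7-C3 at the midpoint? 50% into that stretch the energy stands at 31.8 kcal/mol; Si7-O2 is 1.97 Å long (bond order 0.38), Si7-C3 is 2.24 Å long (0.43). The point at 50% of that stretch is not the path's end: its energy stands 37.6 kcal/mol above the minimum at the product end of the path. The calculation gives a -5.8 kcal/mol reaction energy in electronic energy between the minima at the two ends of the path at B3LYP-D3(BJ)/def2-SVP in the gas phase.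

Where does the transition state lie? The transition state lies at 54% of the stretch of the path in which the bonds change. The blind forecast that the transition state would be central holds: the two forming and breaking bonds have made 54% of their change in bond order at the transition state, on average: by that measure (under 40% early, over 60% late) it is central; where it lies on the way, in per cent of the stretch, is another measure.

Do Si7-O2 and Si7-C3 change together or one after the other? Si7-O2 is half changed at 51% of the stretch of the path in which the bonds change, and Si7-C3 is half changed at 51% of that stretch. The blind forecast that Si7-O2 would change before Si7-C3 along the path stays open: the calculation does not settle it.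

How many stages does the path have? The forecast that the path would run in one stage holds: the path has a single stage.

How high is the barrier, then? One figure is a barrier of 28.1 kcal/mol in electronic energy above the minimum at the reactant end of the path at ωB97M-V/def2-TZVP//B3LYP-D3(BJ)/def2-SVP in the gas phase. Beside it stands a barrier of 31.9 kcal/mol in electronic energy above the minimum at the reactant end of the path at B3LYP-D3(BJ)/def2-SVP in the gas phase. The blind forecast of 29.0 kcal/mol for the barrier in electronic energy above the minimum at the reactant end of the path at B3LYP-D3(BJ)/def2-SVP in the gas phase was 2.9 kcal/mol too low.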